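`C[C@H](CC#N)[c:2]1[n:8][s:7][c:9](=O)[o:4]1`

Notes for later, on what a barrier number means. Look at the ring before anything else. It has five atoms. C2 carries the side chain, a carbon with a methyl group and a methylene that holds the cyano group, and C2 is bonded to N8 and O4 in the ring. C9 carries the carbonyl oxygen and is bonded to S7 and O4, and N8 and S7 are bonded to each other. The full step as drawn: `C[C@H](CC#N)[c:2]1[n:8][s:7][c:9](=O)[o:4]1>>C[C@H](CC#N)[C:2]#[N+:8][S-:7].O=[C:9]=[O:4]`. As drawn, from left to right, this step is a loss of carbon dioxide from a 1,3,4-oxathiazol-2-one to a nitrile sulfide.

C2-O4 breaks and S7-C9 breaks. C9-O4 rises to a double bond, and C2-N8 ends as the triple bond of the product. S7 ends bonded to N8 alone, and C9 leaves with both oxygens. The side chain on C2 comes through as drawn.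

The forecaster reasoned that a ring giving up carbon dioxide should react on sustained heating and stay slow at room temperature. It judged that the alkyl group on C2 should leave the barrier about where a simple alkyl case would put it. The forecaster thought carbon dioxide very stable and the nitrile sulfide a high-energy dipole with a weak nitrogen-sulfur bond. It expected the balance of the two sides to come out uphill in electronic energy.

So how high is the climb? For the numbers here, energies are given in electronic energy at ωB97M-V/def2-TZVP//B3LYP-D3(BJ)/def2-SVP in the gas phase, unless something else is named, and a barrier is counted from the reactant at its lowest located minimum. The calculation places the saddle point at a 41.2 kcal/mol barrier in electronic energy above the reactant at its lowest located minimum at ωB97M-V/def2-TZVP//B3LYP-D3(BJ)/def2-SVP in the gas phase. The blind forecast of 36.0 kcal/mol for the barrier in electronic energy above the reactant at its lowest located minimum at ωB97M-V/def2-TZVP//B3LYP-D3(BJ)/def2-SVP in the gas phase lies 5.2 kcal/mol under the calculated value.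

Next question: what happens to that number when the method changes? Keeping the structures of the saddle point and of the minima on both sides as B3LYP-D3(BJ)/def2-SVP gave them, the barrier in electronic energy above the reactant at its lowest located minimum in the gas phase is 34.4 kcal/mol at B3LYP-D3(BJ)/def2-SVP, 35.1 kcal/mol at B3LYP-D3(BJ)/6-31G(d), 40.6 kcal/mol at ωB97X-D/def2-SVP, 41.0 kcal/mol at ωB97X-D/def2-TZVP and 41.2 kcal/mol at ωB97M-V/def2-TZVP. Swapping only the basis set, set against B3LYP-D3(BJ)/def2-SVP, B3LYP-D3(BJ)/6-31G(d)//B3LYP-D3(BJ)/def2-SVP moves the barrier, counted from the reactant at its lowest located minimum, by 0.7 kcal/mol, which counts as about the same, both in electronic energy in the gas phase. Swapping only the functional, set against B3LYP-D3(BJ)/def2-SVP, ωB97X-D/def2-SVP//B3LYP-D3(BJ)/def2-SVP raises the barrier, counted from the reactant at its lowest located minimum, by 6.2 kcal/mol, both in electronic energy in the gas phase. Swapping both, set against B3LYP-D3(BJ)/def2-SVP, ωB97X-D/def2-TZVP//B3LYP-D3(BJ)/def2-SVP raises the barrier, counted from the reactant at its lowest located minimum, by 6.6 kcal/mol, both in electronic energy in the gas phase.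

Solvent comes last. Going from the gas phase to a conductor-like polarizable continuum model of toluene at B3LYP-D3(BJ)/def2-SVP, in electronic energy, lowers the barrier, counted from the reactant at its lowest located minimum, by 1.3 kcal/mol. Second model, same solvent: going from the gas phase to the SMD (solvation model based on density) continuum model of toluene at B3LYP-D3(BJ)/def2-SVP, in electronic energy, lowers the barrier, counted from the reactant at its lowest located minimum, by 1.3 kcal/mol. Acetonitrile next: going from the gas phase to a conductor-like polarizable continuum model of acetonitrile at B3LYP-D3(BJ)/def2-SVP, in electronic energy, lowers the barrier, counted from the reactant at its lowest located minimum, by 2.8 kcal/mol. And its second model: going from the gas phase to the SMD (solvation model based on density) continuum model of acetonitrile at B3LYP-D3(BJ)/def2-SVP, in electronic energy, lowers the barrier, counted from the reactant at its lowest located minimum, by 3.2 kcal/mol.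

Now where the step leads. The path ends at a reaction energy of 18.7 kcal/mol in electronic energy between the minima at the two ends of the path at ωB97M-V/def2-TZVP//B3LYP-D3(BJ)/def2-SVP in the gas phase. The calculation also has a reaction energy of 10.1 kcal/mol in electronic energy between the minima at the two ends of the path at B3LYP-D3(BJ)/def2-SVP in the gas phase. The step further shows a reaction energy of 23.9 kcal/mol in electronic energy between the separate, relaxed molecules of the two sides at ωB97M-V/def2-TZVP//B3LYP-D3(BJ)/def2-SVP in the gas phase. The blind forecast of 8.0 kcal/mol for the reaction energy in electronic energy between the separate, relaxed molecules of the two sides at ωB97M-V/def2-TZVP//B3LYP-D3(BJ)/def2-SVP in the gas phase lies 15.9 kcal/mol under the calculated value.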